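`[H]/[N:6]=[C:9](\O)[CH2:8][N:3]=O`

N6-N3 has to be made and C8-N3 has to be broken: those are the two bonds to look for in `[H]/[N:6]=[C:9](\O)[CH2:8][N:3]=O>>O=[N:3][NH:6][C:9](O)=[CH2:8]`. The steps classed with this one are steps that start from one molecule, taken from a public data set and computed anew; they share one pattern of bonds with it: a nitrogen-nitrogen bond forms, a carbon-nitrogen bond breaks, a carbon-carbon single bond becomes a double bond and a carbon-nitrogen double bond becomes a single bond. The sorting looks at the changing bonds and at which of them share an atom, at nothing beyond in the molecule; the members hold up to 9 non-hydrogen atoms.

What are you looking at on the left? A single open-chain molecule of six non-hydrogen atoms, an imidic acid with a nitrosomethyl group on its carbon. Start at N6: it carries one hydrogen and is double-bonded to C9. C9 carries a hydroxyl group and is singly bonded to C8. C8 is a methylene carbon with two hydrogens, and its remaining bond goes to N3. N3 is the nitrogen of the nitroso group, double-bonded to its oxygen. Which atoms take part? Four of them: N6, C9, C8 and N3, a chain with N6 and N3 at its two ends. At the saddle point these reacting atoms form a ring of four atoms. What changes along the chain? N6-N3 forms between the two ends, and C8-N3 breaks. C9-C8 rises to a double bond, and N6-C9 drops to a single bond. What is new in the product? N6 now bears the nitroso group as well as its hydrogen and C9, and C8, with its two hydrogens, is the methylene end of a carbon-carbon double bond to the hydroxyl-bearing C9.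

One level throughout, B3LYP-D3(BJ)/def2-SVP, geometries and harmonic frequencies included; 298.15 K, an ideal gas at 1 atm; in this class one molecule passes through the saddle point; each barrier is taken from the minimum at the reactant end of the path. Three terms lead from the electronic barrier to the free energy of activation: zero-point energy, thermal enthalpy, and minus the temperature times the entropy, each as a change. The electronic barrier of this step, 32.0 kcal/mol, becomes 30.6 kcal/mol in free energy: the correction amounts to -1.4 kcal/mol. Counted over 56 of the class's steps, the correction has a median of -1.5 kcal/mol; the middle four fifths reach from -2.5 kcal/mol to -0.6 kcal/mol; the step told here lies inside that range. To estimate a further step of this class, take 1.5 kcal/mol off its electronic barrier and expect to be within 1.0 kcal/mol, as for at least four in five counted steps. What the median correction gives here, 30.5 kcal/mol, misses the computed 30.6 kcal/mol by 0.1 kcal/mol: inside the margin.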